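`CC(C)(C)[C:3](=[CH2:9])[CH2:7][N:6]=[N+:8]=[N-:4]`

Start with what sits where. The starting azide has three carbons in its allyl unit: C7, C3 and C9. C3 is the middle one and carries a tert-butyl group. C9 is a methylene end, doubly bonded to C3. C7 is a methylene too, singly bonded to C3, and it holds the azide through N6. The azide runs N6, N8, N4: N8 in the middle carries the formal plus charge, and N4 at the tip carries the formal minus charge. The tert-butyl group therefore stands next to both C7 and C9, on the carbon between them.

Written out with labels, the step is `CC(C)(C)[C:3](=[CH2:9])[CH2:7][N:6]=[N+:8]=[N-:4]>>CC(C)(C)[C:3]([CH2:9][N:4]=[N+:8]=[N-:6])=[CH2:7]`. Read across the arrow, N4 sits on C9 and C7 has become the methylene end of the double bond. One bond forms and one breaks: N4-C9 forms, N6-C7 breaks. Along the carbon chain, C3-C9 drops to a single bond and C7-C3 rises to a double bond. The tert-butyl group stays on C3, and N8 stays the middle nitrogen, bonded to N4 and N6. The formal minus charge stands on N6 on the right-hand side.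

The step drawn here, read from left to right, is a [3,3]-sigmatropic shift of an allylic azide (Winstein rearrangement). The molecules on the two sides of this step are the same, though atoms have changed places: the step is degenerate.

As a chemist who has to handle this azide, I want to know where the top of the path sits and how high it is. From here on, the setting, unless another is named: electronic energy, B3LYP-D3(BJ)/def2-SVP, the gas phase, with a barrier measured from the minimum at the reactant end of the path. Throughout, the charges are IAO charges and the bond orders are of Wiberg's kind, in the IAO basis. The atoms to keep an eye on are N4 and C9 at one end of the chain, N6 and C7 at the other.

Where do N4, C9, N6 and C7 stand on the way up? In the calculation, 25% into the stretch of the path in which the bonds change, the electronic energy at B3LYP-D3(BJ)/def2-SVP in the gas phase stands at 18.2 kcal/mol above the minimum at the reactant end of the path; N4-C9 is 2.34 Å long (bond order 0.15), N6-C7 is 1.77 Å long (0.69).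

Where does the transition state lie? On the computed path, the transition state is reached at 50% of the stretch of the path in which the bonds change. Judged by how far the bond changes have come at the transition state, 51% on average (under 40% early, over 60% late), the transition state is central; the per cent of the stretch says where it lies on the way, which is another measure.

How high is that top? The climb comes out as a barrier of 24.8 kcal/mol in electronic energy above the minimum at the reactant end of the path at B3LYP-D3(BJ)/def2-SVP in the gas phase. Beside it stands a barrier of 26.8 kcal/mol in electronic energy above the minimum at the reactant end of the path at ωB97M-V/def2-TZVP//B3LYP-D3(BJ)/def2-SVP in the gas phase. The path has a single stage.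

On the way down, the bonds to watch are again N4-C9 and N6-C7. On the other side of the top, 76% into the stretch of the path in which the bonds change, the electronic energy at B3LYP-D3(BJ)/def2-SVP in the gas phase stands at 17.8 kcal/mol above the minimum at the reactant end of the path; N4-C9 is 1.72 Å long (bond order 0.72), N6-C7 is 2.37 Å long (0.14).

The path goes on beyond the point at 76% of that stretch: the energy there is still 17.8 kcal/mol above the minimum at the product end of the path. The calculation gives a reaction energy of 0.0 kcal/mol in electronic energy between the minima at the two ends of the path at B3LYP-D3(BJ)/def2-SVP in the gas phase.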